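Study notes for later, one step as drawn: `O=S(=O)(c1ccccc1)[CH:3]=[N+:2]=[N-:7].c1coc([C:8]#[CH:5])n1>>O=S(=O)(c1ccccc1)[C@@H:3]1[N:2]=[N:7][CH:5]=[C:8]1c1ncco1`.

On seeing the structures the forecaster reasoned that two pi bonds would trade for two sigma bonds. The step drawn here, read from left to right, is a 1,3-dipolar cycloaddition of a diazo compound to an alkyne. Partner A is `[N-:7]=[N+:2]=[CH:3]S(=O)(=O)c1ccccc1`, which bears N2, C3 and N7, and partner B is `[CH:5]#[C:8]c1ncco1`, which bears C5 and C8.

Reading the drawing: C3 is the carbon end of the diazo group and carries the phenylsulfonyl group and a hydrogen. N2 is the middle nitrogen and N7 the terminal one. On the alkyne, C8 carries the oxazole ring and C5 is the terminal carbon with its hydrogen. Two bonds form, C3-C8 and N7-C5, and they close a ring of five atoms: C3, N2, N7, C5 and C8. In the product ring, N2 and N7 are joined by a double bond, and C5 and C8 by another, while C3-N2 has dropped from a double to a single bond.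

The forecaster reasoned that this trade should release a great deal of energy. It concluded that the transition state should be early and that both new bonds should still be long. The forecaster pictured the phenylsulfonyl group on C3 getting in the way as C3 approached the substituted carbon C8. It expected N7 to have the easier approach to the open terminal carbon C5. The forecaster concluded that the two forming bonds should be of similar length at the transition state. On the height of the barrier, the forecaster reasoned that the oxazole ring would conjugate with the developing double bond. It also expected the sulfonyl group to stabilize negative charge building at C3. Both effects should keep the barrier moderate, and electronic complementarity was expected to lower it somewhat.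

Over to the calculation: the level is ωB97M-V/def2-TZVP//B3LYP-D3(BJ)/def2-SVP in the gas phase and the energies are given in electronic energy, unless something else is named; a barrier is counted from the separated molecules. The whole step comes with a -58.7 kcal/mol reaction energy in electronic energy between the separate, relaxed molecules of the two sides at ωB97M-V/def2-TZVP//B3LYP-D3(BJ)/def2-SVP in the gas phase.

How high is the climb? A first figure for it is a barrier of 7.4 kcal/mol in electronic energy above the separated molecules at B3LYP-D3(BJ)/def2-SVP in the gas phase. The figure to carry forward is a barrier of 13.5 kcal/mol in electronic energy above the separated molecules at ωB97M-V/def2-TZVP//B3LYP-D3(BJ)/def2-SVP in the gas phase. The blind forecast of 15.0 kcal/mol for the barrier in electronic energy above the separated molecules at ωB97M-V/def2-TZVP//B3LYP-D3(BJ)/def2-SVP in the gas phase was 1.5 kcal/mol too high, which counts as a hit.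

Next, what each partner pays to reach its transition-state shape: the electronic distortion energy of partner B at B3LYP-D3(BJ)/def2-SVP in the gas phase, 10.6 kcal/mol, is smaller than that of partner A, 18.8 kcal/mol. Against that stands an electronic interaction energy of -21.9 kcal/mol between the two distorted partners at the transition state at B3LYP-D3(BJ)/def2-SVP in the gas phase. On the frontier orbitals, the gap from the HOMO of partner A to the LUMO of partner B at B3LYP-D3(BJ)/def2-SVP, 5.6 eV, is larger than the gap from the HOMO of partner B to the LUMO of partner A at B3LYP-D3(BJ)/def2-SVP, 4.3 eV. One definition to keep in mind: the bond orders are of Wiberg's kind, in the IAO basis and the charges are IAO charges, at B3LYP-D3(BJ)/def2-SVP. Which way does charge move between the two? Partner A has given up 0.12 e of charge at the transition state, and partner B has taken up 0.12 e of charge at the transition state.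

How does the path run? Along the path the bonds change in one stage.

Now the geometry of the saddle point, one contact at a time. The optimised structure has a C3-C8 distance of 2.23 Å at the transition state. The forecast of 2.32 Å for C3-C8 was 0.09 Å too long, which counts as a hit. For the contact at the terminal carbon, the structure has an N7-C5 distance of 2.27 Å. The forecast of 2.36 Å for N7-C5 was 0.09 Å too long, which counts as a hit. The path ends with a C3-C8 distance of 1.48 Å at the product end of the path and an N7-C5 distance of 1.41 Å.

How far have the bonds come? For the forming pair, the bond order of C3-C8 at the transition state, 0.31, and that of N7-C5, 0.28, are about the same. Of the bonds already present in the diazo group and the alkyne, the calculation has a bond order of 1.31 for C3-N2 at the transition state, a bond order of 2.46 for C8-C5 and a bond order of 2.30 for N7-N2. C3-C8 stands at 30% of its change in bond order, and N7-C5 stands at 24% of its change in bond order. The two forming bonds have made 27% of their change in bond order on average, with a synchronicity of 0.90 at the transition state. The blind forecast that the transition state would be early holds: this is an early transition state.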